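`[H]/N=[C:7]1\[CH2:6]/[C:4](=N/C)[CH:13]1C>>C[CH:13]=[C:7]=N.CN=[C:4]=[CH2:6]` is the first reaction, and its four named atoms are the four carbons of one ring. C7 is an imine carbon: it bears a double bond to a nitrogen that carries a hydrogen. C4, across the ring, is a second imine carbon, and its nitrogen carries a methyl group. C6 is the methylene carbon that links C4 to C7. C13 is the other link between the two imine carbons, a ring carbon that bears one hydrogen and a methyl group. The molecule is a cyclobutane with an imine group at each of two opposite corners, and every atom of its ring is carbon.

`C[CH:9]([O:10][CH2:8]ON)[CH3:11]>>C[CH:9]=[CH2:11].NO[CH:8]=[O:10].[H][H]` is the second reaction, and its reactant is an open chain with no ring at all. C9 is the central carbon of an isopropyl group: it bears one hydrogen, a methyl group without a label, the methyl carbon C11 and the ether oxygen O10. H11 is one of the three hydrogens on C11. O10 links C9 to C8. C8 is a methylene carbon between two oxygens, O10 and an unlabelled oxygen that carries an amino group, and H8 is one of the two hydrogens on C8.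

The first reaction takes the ring apart. Two ring bonds break, C6-C7 and C4-C13, and these two share no atom. No new bond forms between atoms that were apart. The two ring bonds that remain are C6-C4 and C13-C7, and each rises to a double bond. Both nitrogens keep their double bonds to C4 and C7, and no bond to a hydrogen changes anywhere in the drawing. The right side of the drawing holds two molecules, each a chain of carbon, carbon and nitrogen joined by two adjacent double bonds. One holds C13 and C7: C13 keeps its methyl group and its hydrogen, and C7 keeps the nitrogen with its hydrogen. The other holds C6 and C4: C6 is now a terminal methylene carbon, and C4 keeps the nitrogen with its methyl group. Both products are ketenimines and both contain the same atoms, so they are isomers, with the methyl group on carbon in one and on nitrogen in the other. What was a ring at the start is at the end two open chains of four heavy atoms each. At the saddle point the reacting atoms form a ring of four atoms, C4, C6, C7 and C13, the same four carbons that make up the ring of the reactant.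

Six bonds change in the second reaction. One bond forms, H8-H11, between a hydrogen that was on C8 and a hydrogen that was on C11. Three bonds break: C11-H11, C9-O10 and C8-H8. C9-C11 rises to a double bond, and C8-O10 rises to a double bond. The reacting atoms form a ring of six atoms, which run round from C8 through O10, C9, C11 and H11 to H8. Three molecules stand on the right side of the drawing. C9 and C11, with the methyl group that takes no part, make up propene. H8 and H11 leave as dihydrogen, a product with no heavy atom at all. C8 and O10 end as a formyl group, with C8 bearing one hydrogen and a double bond to O10, and that group stays on the unlabelled oxygen, which still carries its amino group. The amino group and its oxygen take no part in the drawn changes.

The two drawings are alike in four points. Each starts from one uncharged molecule, each ends as separate molecules, each has reacting atoms that close a ring at the saddle point, and each ends with two drawn single bonds turned into double bonds. They part in much else. The first reaction starts from a ring and the second from a chain. The first ends as two molecules and the second as three. In the first reaction every broken bond joins carbon to carbon, and the nitrogens stay outside the reacting atoms. In the second reaction one broken bond joins carbon to oxygen, two join carbon to hydrogen, and an oxygen stands among the reacting atoms. Nitrogen appears in both products of the first reaction and in one of the three products of the second.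

Read side by side, in the second reaction a hydrogen is among the atoms whose bonds form or break, in the first reaction none is; both start from one molecule and end as more than one; the two are paired because their electronic barriers lie within 5.0 kcal/mol, their heavy atoms within three, they share no molecule and are not of one class.

The level is ωB97M-V/def2-TZVP on geometries from B3LYP-D3(BJ)/def2-SVP in the gas phase throughout; each barrier is counted from the minimum at the reactant end of the path. A frequency calculation at B3LYP-D3(BJ)/def2-SVP gives the zero-point and thermal terms; the temperature is 298.15 K. For the first reaction, in kcal/mol: 70.8 in electronic energy, 67.1 with zero-point energy, 67.6 as an enthalpy, 66.7 as a free energy (harmonic, 1 atm), 66.7 as a free energy (low modes after Grimme, 1 M). From electronic energy to free energy, the second reaction's barrier in kcal/mol reads 73.1 (electronic energy), 65.6 (zero-point energy added), 65.8 (enthalpy), 65.6 (free energy, harmonic, 1 atm), 65.5 (free energy, low modes after Grimme, 1 M).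

Both drawings hold a single molecule on the left side. A move of the standard state from 1 atm to 1 M changes neither free-energy barrier: one species goes in and one saddle point comes out in each reaction. The low modes' treatment after Grimme moves the first reaction's barrier by 0.0 and the second's by -0.1 kcal/mol in the last step, apart from the standard state.

In electronic energy the second reaction's barrier is the higher by 2.3 kcal/mol; in free energy (low modes after Grimme, 1 M) the first reaction's is, by 1.2 kcal/mol: the order has turned round. Zero-point energy gives +3.8, the step to enthalpy +0.3, the step to free energy -0.7 and the last step +0.1 kcal/mol to the first reaction's barrier less the second's: in sum +3.5 kcal/mol, from -2.3 kcal/mol in electronic energy to +1.2 kcal/mol in free energy (low modes after Grimme, 1 M); a plus raises the first reaction's barrier against the second's. No other step moves the gap as far as zero-point energy does; that step leads in 81 of every 100 pairs of this kind (a hydrogen at the changing bonds in one reaction alone; both from one molecule to more than one) drawn as this one is, computed alike, in which one step leads at all; zero-point energy and the step to free energy pull against each other. Zero-point energy shifts the second reaction's barrier by -7.5 and the first reaction's by -3.7 kcal/mol; 3.8 kcal/mol lies between the two steps, and the lower one is the second reaction's.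

C8-H8 sits in the reactant of the second reaction on the carbon between O10 and the oxygen that carries the amino group. In the calculation, the first reaction has ten modes above 2,500 cm-1 in the reactant and ten at the saddle point; the second has eleven and nine; in both the first count equals the number of bonds to hydrogen atoms; in the second reaction two bonds to hydrogen break, C11-H11 and C8-H8, and two such modes are missing at the saddle point; in the first reaction none breaks and none is missing. Split between the stretches of the bonds to hydrogen and everything else, of the two zero-point steps the modes above 2,500 cm-1 give +0.2 in the first reaction and -8.5 kcal/mol in the second, 8.7 kcal/mol apart, the lower in the second reaction; all other modes together give -3.9 in the first and +1.0 kcal/mol in the second. Of the two drawn reactions, the second carries H8 and H11 among its reacting atoms; the zero-point step is the lower where a hydrogen is among the atoms whose bonds form or break, as in 82 of 100 pairs of this kind; here every pair of the kind is counted, whichever step leads, and only the two zero-point steps are compared. The modes above 2,500 cm-1 are the stretches of the bonds to hydrogen; in the second reaction the two bonds to hydrogen that break have no such stretch at the saddle point, and these stretches' zero-point energy comes off the barrier; the modes above 2,500 cm-1 put 8.7 kcal/mol between the two zero-point steps, and all other modes together take back 4.9 kcal/mol of it.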